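`O=c1o[cH:9][cH:4][cH:7][cH:6]1.C[Si](C)(C)O[CH:3]=[CH2:1]>>C[Si](C)(C)O[C@H:3]1[C@@H:6]2C(=O)O[C@@H:9]([CH:4]=[CH:7]2)[CH2:1]1`

`O=c1o[cH:9][cH:4][cH:7][cH:6]1.C1CC1[CH:3]=[CH2:1]>>O=C1O[C@@H:9]2[CH:4]=[CH:7][C@H:6]1[C@@H:3](C1CC1)[CH2:1]2`

The two reactions drawn here belong to one class: read from left to right, each is a Diels-Alder reaction of a 2-pyrone with an alkene.

The single change between the two structures is the group on C3 of the alkene: a trimethylsiloxy group, bound through its oxygen, in the trimethylsiloxy member, and a cyclopropyl ring, bound through one of its carbons, in the cyclopropyl member. C3 gains a new bond in the reaction, and the changed group sits directly on that reacting atom. The other alkene carbon, C1, is an unsubstituted methylene end. The partner in both members is the same pyrone, a six-membered ring of five carbons and one oxygen that bears a carbonyl group. Within it, C6 stands next to the carbonyl carbon and C9 next to the ring oxygen, with C7 and C4 between them. Two bonds form in both reactions, C6-C3 and C9-C1, and no bond breaks. C3-C1 drops to a single bond, as do C6-C7 and C4-C9, while C7-C4 rises to a double bond. Each product is a bridged bicyclic lactone: a six-membered carbon ring with one double bond, spanned by the ester bridge of the former pyrone. The changed group stands on the ring carbon next to the bridgehead that carries the carbonyl carbon.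

One set of geometries, from B3LYP-D3(BJ)/def2-SVP, serves both kinds of energy, and the harmonic frequencies come from there too; the level B3LYP-D3(BJ)/def2-SVP and the gas phase apply to every barrier here; a barrier means, for both members, the height above the separated molecules; two barriers that lie 1.0 kcal/mol or less apart count as too close to call; 298.15 K and 1 atm, ideal gas, are the conditions of the free energies; at the saddle point the two molecules move as one: of two molecules' translation and rotation only one molecule's is left, and the free energy counts that loss where the electronic energy does not.

The trimethylsiloxy member comes to a barrier of 14.1 kcal/mol in electronic energy, the cyclopropyl member to one of 16.4 kcal/mol: the two lie 2.3 kcal/mol apart, and the trimethylsiloxy member has the lower barrier.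

For the trimethylsiloxy member the barrier in free energy is 29.3 kcal/mol, for the cyclopropyl member it is 31.0 kcal/mol: the two lie 1.7 kcal/mol apart, and the trimethylsiloxy member has the lower barrier.

Between electronic energy and free energy the two barriers move by +15.2 kcal/mol (the trimethylsiloxy member) and +14.6 kcal/mol (the cyclopropyl member); taken as the cyclopropyl member's barrier less the trimethylsiloxy member's, the gap is +2.3 kcal/mol in electronic energy and +1.7 kcal/mol in free energy, a move of 0.6 kcal/mol.

Over 183 counted pairs, made of 132 reactions of this class, by size, the median move is 15.0 kcal/mol for a barrier and 0.4 kcal/mol for a gap, and eight gaps of ten move by 0.7 kcal/mol or less; of the 132 pairs whose gap is called in electronic energy, the order in free energy is the same in 119, the reverse in 1 and too close to call in 12; the count takes in this pair too.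

Where a further pair of the class comes in, take the gap in electronic energy as the estimate of the gap in free energy, usually to within 0.7 kcal/mol; a single barrier is another matter: its median move, 15.0 kcal/mol, is at least twice the gap's, 0.4 kcal/mol; none of these numbers says how accurate the harmonic treatment is.

With 0.6 kcal/mol, the move of this pair's gap lies within the allowance of 0.7 kcal/mol; the pair's order holds: the trimethylsiloxy member has the lower barrier in electronic energy and in free energy.

How often such an estimate holds was counted on some computed cases of the class; for further cases it may hold less often.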